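`CC[N+:2](=[CH2:6])[O-:9].NC(=O)[CH:4]=[CH2:3]`

Five atoms make up the ring in which the bonds change: C6, N2 and O9 on one reacting molecule, C3 and C4 on the other. For the ethyl member the reaction is drawn as `CC[N+:2](=[CH2:6])[O-:9].NC(=O)[CH:4]=[CH2:3]>>CC[N:2]1[CH2:6][CH2:3][C@H:4](C(N)=O)[O:9]1`. Two bonds form, C6-C3 and O9-C4, and they close the ring. C6-N2 drops to a single bond, and C3-C4 drops to a single bond as well. Nothing breaks as drawn, and N2 and O9 stay joined in the product, `CCN1CC[C@H](C(N)=O)O1`.

The molecule with the carbon-carbon double bond, `[CH2:3]=[CH:4]C(N)=O`, is the same throughout: C3 is its bare methylene end and C4 carries the amide group. C6 on the other molecule is a methylene end too, N2 carries the formal plus charge and O9 the formal minus charge.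

What varies is the group on N2. N2 takes up no new bond, but it stands in the ring between C6 and O9, the atoms that do. Any change there sits right next to the reacting ends.

Three members put a methylene on N2: ethyl, `[CH2:6]=[N+:2]([O-:9])CC`; (methoxycarbonyl)methyl, `[CH2:6]=[N+:2]([O-:9])CC(=O)OC`; and allyl, `C=CC[N+:2](=[CH2:6])[O-:9]`. What stands on that methylene differs: a methyl in the ethyl member, an ester group in the (methoxycarbonyl)methyl member, a carbon-carbon double bond in the allyl member. In the other two members a ring carbon sits on N2: cyclopropyl, `C=[N+]([O-])C1CC1`, and phenyl, `C=[N+]([O-])c1ccccc1`. The cyclopropyl ring has three carbons, the phenyl ring six.

How high is the climb for each of these? For the energies that come next, the level is ωB97M-V/def2-TZVP//B3LYP-D3(BJ)/def2-SVP in the gas phase and the energies are given in electronic energy, unless something else is named; a barrier is counted from the separated molecules. Each member's transition state is the exo one; the endo paths are not compared here. Take the two members whose groups hold only single bonds. The calculation finds that the barrier in electronic energy above the separated molecules at ωB97M-V/def2-TZVP//B3LYP-D3(BJ)/def2-SVP in the gas phase for the ethyl member, 7.4 kcal/mol, and that for the cyclopropyl member, 7.4 kcal/mol, are about the same. Now the two members where a methylene on N2 leads on to a double bond: in the calculation, the barrier in electronic energy above the separated molecules at ωB97M-V/def2-TZVP//B3LYP-D3(BJ)/def2-SVP in the gas phase for the (methoxycarbonyl)methyl member, 5.8 kcal/mol, and that for the allyl member, 6.7 kcal/mol, are about the same. Over all five, the lowest barrier in electronic energy above the separated molecules at ωB97M-V/def2-TZVP//B3LYP-D3(BJ)/def2-SVP in the gas phase in the series is 3.6 kcal/mol, for the phenyl member. The barriers span a range of 3.8 kcal/mol between the lowest and the highest value of the barrier in electronic energy above the separated molecules at ωB97M-V/def2-TZVP//B3LYP-D3(BJ)/def2-SVP in the gas phase in the series.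

Which quantity changes along with the barrier from member to member? Start with the reaction energy. The calculation places the members in rising order of the reaction energy in electronic energy between the separate, relaxed molecules of the two sides at ωB97M-V/def2-TZVP//B3LYP-D3(BJ)/def2-SVP in the gas phase: the phenyl member, -41.3 kcal/mol, and the (methoxycarbonyl)methyl member, -41.2 kcal/mol, about the same; the allyl member, -38.8 kcal/mol, and the cyclopropyl member, -38.6 kcal/mol, about the same; the ethyl member, -37.3 kcal/mol. Among the five members, in every pair that differs in both, the lower barrier in electronic energy above the separated molecules at ωB97M-V/def2-TZVP//B3LYP-D3(BJ)/def2-SVP in the gas phase goes with the lower reaction energy between the separate, relaxed molecules of the two sides; in one further pair the barrier differs though the reaction energy does not.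

Now the length of C6-C3. The optimised structures have a C6-C3 distance of 2.06 Å at the transition state of the ethyl member, a C6-C3 distance of 2.01 Å at the transition state of the cyclopropyl member and a C6-C3 distance of 2.10 Å at the transition state of the phenyl member. They also give a C6-C3 distance of 2.08 Å at the transition state of the (methoxycarbonyl)methyl member and a C6-C3 distance of 2.03 Å at the transition state of the allyl member. Among the five members, in every pair that differs in both, the lower barrier in electronic energy above the separated molecules at ωB97M-V/def2-TZVP//B3LYP-D3(BJ)/def2-SVP in the gas phase goes with the longer C6-C3 distance at the transition state; in two further pairs the barrier differs though that distance does not.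

The charges are IAO charges and the bond orders are of Wiberg's kind, in the IAO basis, at B3LYP-D3(BJ)/def2-SVP. How much of the bonding has happened by the saddle point? The calculation has it that the transition state is early in all five members. For the three members with the methylene on N2, the two forming bonds have made 37% of their change in bond order on average at the transition state of the ethyl member, the two forming bonds have made 35% of their change in bond order on average at the transition state of the (methoxycarbonyl)methyl member and the two forming bonds have made 38% of their change in bond order on average at the transition state of the allyl member. For the two with a ring carbon there, the two forming bonds have made 38% of their change in bond order on average at the transition state of the cyclopropyl member and the two forming bonds have made 33% of their change in bond order on average at the transition state of the phenyl member.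

Which of the two new bonds has come further? In the computed structures, at the transition state of the ethyl member, C6-C3 is further along than O9-C4, and at the transition state of the cyclopropyl member, C6-C3 is further along than O9-C4. On the same question, at the transition state of the allyl member, O9-C4 is less advanced than C6-C3.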